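Look at the two molecules before anything else. The furan `CO[c:3]1[cH:1][cH:2]o[cH:8]1` carries a methoxy group on C3, and C3 is joined in the ring to C8 on one side and to C1 on the other. C8 and C2 are the two carbons next to the ring oxygen. The partner is `C[CH:6]=[O:9]`, whose carbonyl carbon C6 bears a methyl group and whose oxygen is O9. With labels the step reads `CO[c:3]1[cH:1][cH:2]o[cH:8]1.C[CH:6]=[O:9]>>CO[C:3]1=[CH:1][C@H:2]2O[C@@H:8]1[C@@H:6](C)[O:9]2`.

What has to happen to reach `CO[C:3]1=[CH:1][C@@H:2]2[O:9][C@H:6](C)[C@H:8]1O2`? Two new bonds are needed. C8-C6 forms and C2-O9 forms. Inside the furan, C8-C3 drops to a single bond, C1-C2 drops to a single bond, and C3-C1 rises to a double bond. C6-O9 drops to a single bond. You see that the methoxy group ends up on the new double bond, next to the carbon that has taken up C6. At the saddle point the reacting atoms form a ring of six atoms, and its shape is endo.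

Now to the energies, and you need a convention for them: barriers are counted from the separated molecules; unless something else is named they are given in electronic energy, in the gas phase, at B3LYP-D3(BJ)/def2-SVP. The saddle point and the minima on both sides were optimised at that level; the two further levels are single points on those same structures. How far does the barrier of this one step depend on the level that you name with it? Which way does each change of level take it?

Take the change of basis set to begin with: going from B3LYP-D3(BJ)/def2-SVP to B3LYP-D3(BJ)/6-31G(d)//B3LYP-D3(BJ)/def2-SVP, in electronic energy in the gas phase, lowers the barrier, counted from the separated molecules, by 1.4 kcal/mol. And with the basis set kept, for the remaining level? There, going from B3LYP-D3(BJ)/def2-SVP to ωB97X-D/def2-SVP//B3LYP-D3(BJ)/def2-SVP, in electronic energy in the gas phase, raises the barrier, counted from the separated molecules, by 1.1 kcal/mol.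

With the shifts in hand, you can set down the barriers themselves, in that order of levels: on the geometries optimised at B3LYP-D3(BJ)/def2-SVP, the saddle point's and those of the minima on both sides, the barrier in electronic energy above the separated molecules in the gas phase comes to 19.2 kcal/mol at B3LYP-D3(BJ)/def2-SVP, 17.8 kcal/mol at B3LYP-D3(BJ)/6-31G(d) and 20.3 kcal/mol at ωB97X-D/def2-SVP.

One question is left: what does the step give back or cost once the product is made? At the geometry's own level the calculation finds a 0.6 kcal/mol reaction energy in electronic energy between the separate, relaxed molecules of the two sides at B3LYP-D3(BJ)/def2-SVP in the gas phase. With the basis set changed you get a -1.7 kcal/mol reaction energy in electronic energy between the separate, relaxed molecules of the two sides at B3LYP-D3(BJ)/6-31G(d)//B3LYP-D3(BJ)/def2-SVP in the gas phase. The third level yields a -3.8 kcal/mol reaction energy in electronic energy between the separate, relaxed molecules of the two sides at ωB97X-D/def2-SVP//B3LYP-D3(BJ)/def2-SVP in the gas phase.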